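`O=C1CC/[N+:1](=[CH:5]\C2CC2)[N-:8]1.N#CC[N:3]=[CH2:7]`

The bonds to make are C5-N3 and N8-C7, in this step: `O=C1CC/[N+:1](=[CH:5]\C2CC2)[N-:8]1.N#CC[N:3]=[CH2:7]>>N#CC[N:3]1[C@H:5](C2CC2)[N:1]2CCC(=O)[N:8]2[CH2:7]1`. C5-N1 drops to a single bond, and N3-C7 drops to a single bond. No bond in the drawing breaks outright. In `O=C1CC/[N+:1](=[CH:5]\C2CC2)[N-:8]1`, N1 carries the formal positive charge, N8 the formal negative charge, and C5 bears the cyclopropyl group. In `[CH2:7]=[N:3]CC#N`, N3 bears the cyanomethyl group and C7 is a methylene end. N1, C5, N3, C7 and N8 end up in one new ring, and the ring that already holds N1 and N8 stays in place: `N#CCN1CN2C(=O)CCN2[C@H]1C1CC1`. The step drawn here, read from left to right, is a 1,3-dipolar cycloaddition of an azomethine imine to an imine. The transition state in the calculation is the exo one.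

What I need to pin down: how high is this saddle point, in which kind of energy, and counted from where? Is "the barrier" one number at all?

Convention for these notes: here the level is ωB97M-V/def2-TZVP//B3LYP-D3(BJ)/def2-SVP in the gas phase, energies are told in electronic energy and a barrier is measured from the separated molecules, save where something else is named. The plain figure for this step is a 3.6 kcal/mol barrier at ωB97M-V/def2-TZVP//B3LYP-D3(BJ)/def2-SVP in the gas phase, in electronic energy, above the separated molecules.

Now through the kinds of energy, one at a time. Zero-point energy brings a 5.7 kcal/mol barrier at ωB97M-V/def2-TZVP//B3LYP-D3(BJ)/def2-SVP in the gas phase, in electronic energy with zero-point energy, above the separated molecules. The enthalpy of activation is the enthalpy of the transition state minus that of the reactants, meaning electronic energy corrected for zero-point energy and thermal motion at the chosen temperature. The enthalpy entry is a 4.8 kcal/mol barrier at ωB97M-V/def2-TZVP//B3LYP-D3(BJ)/def2-SVP in the gas phase, in enthalpy, above the separated molecules. Free energy comes next, with a 19.8 kcal/mol barrier at ωB97M-V/def2-TZVP//B3LYP-D3(BJ)/def2-SVP in the gas phase, in free energy (harmonic, 1 atm), above the separated molecules. At B3LYP-D3(BJ)/def2-SVP in the gas phase, free energy (harmonic, 1 atm) in place of electronic energy raises the barrier, counted from the separated molecules, by 16.2 kcal/mol. Swapping the treatment of the low modes gives a 19.9 kcal/mol barrier at ωB97M-V/def2-TZVP//B3LYP-D3(BJ)/def2-SVP in the gas phase, in free energy (low modes after Grimme, 1 atm), above the separated molecules. Changing the standard state brings a 17.9 kcal/mol barrier at ωB97M-V/def2-TZVP//B3LYP-D3(BJ)/def2-SVP in the gas phase, in free energy (harmonic, 1 M), above the separated molecules for the harmonic case. The low-mode case then reads as an 18.0 kcal/mol barrier at ωB97M-V/def2-TZVP//B3LYP-D3(BJ)/def2-SVP in the gas phase, in free energy (low modes after Grimme, 1 M), above the separated molecules.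

All of that was counted from the separated molecules. What about the complex that the two partners form? Its minimum is another zero. Moving the count there, the calculation shows an 18.3 kcal/mol barrier at ωB97M-V/def2-TZVP//B3LYP-D3(BJ)/def2-SVP in the gas phase, in electronic energy, above the complex of the two partners. The low-mode entry from that zero is a 21.2 kcal/mol barrier at ωB97M-V/def2-TZVP//B3LYP-D3(BJ)/def2-SVP in the gas phase, in free energy (low modes after Grimme, 1 atm), above the complex of the two partners. The harmonic entry is a 23.2 kcal/mol barrier at ωB97M-V/def2-TZVP//B3LYP-D3(BJ)/def2-SVP in the gas phase, in free energy (harmonic, 1 atm), above the complex of the two partners. Counted from the complex of the two partners the barrier in electronic energy at B3LYP-D3(BJ)/def2-SVP in the gas phase is 16.6 kcal/mol higher than counted from the separated molecules. Keep basis-set superposition in mind: with a double-zeta basis, partners that sit close use each other's basis functions, so the complex and the saddle point both come out a few kcal/mol too low relative to the separated molecules.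

Where does the step lead? The path ends with a -17.9 kcal/mol reaction energy at B3LYP-D3(BJ)/def2-SVP in the gas phase, in electronic energy, between the minima at the two ends of the path. The step closes with a -22.5 kcal/mol reaction energy at ωB97M-V/def2-TZVP//B3LYP-D3(BJ)/def2-SVP in the gas phase, in electronic energy, between the minima at the two ends of the path.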